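Question: how high is the barrier for the ring closure `C=[C:3]=[CH:2][CH:8]=[O:5]>>C=[C:3]1[O:5][CH:8]=[CH:2]1`, and how far does the number differ from one level of theory to the next?

Answer. One bond has to be made, and it is C3-O5. This new bond joins the carbonyl oxygen O5 to C3, the central carbon of the allene unit. No bond is broken outright. The other changes are changes of order along the chain that links the two ends. C2-C3 drops to a single bond. C8-C2 rises to a double bond. C8-O5 drops to a single bond. The open chain `C=[C:3]=[CH:2][CH:8]=[O:5]` thus becomes the cyclic ether `C=[C:3]1[CH:2]=[CH:8][O:5]1`, in which the terminal methylene group stays attached to C3 by its double bond and lies outside the ring. At the saddle point the reacting atoms C3, C2, C8 and O5 form a ring of four atoms.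

The saddle point and the minima on both sides were optimised at B3LYP-D3(BJ)/def2-SVP in the gas phase; every other level named below is a single point on those geometries. Two questions are open. How high is the climb from `C=C=CC=O` to the saddle point at the geometry's own level? What does each of the other levels give for the same climb, and for the energy of `C=C1C=CO1` against `C=C=CC=O`?

As a convention, energies are given in electronic energy at B3LYP-D3(BJ)/def2-SVP in the gas phase, unless something else is named, and a barrier is counted from the minimum at the reactant end of the path. For the closure the calculation finds a barrier in electronic energy above the minimum at the reactant end of the path at B3LYP-D3(BJ)/def2-SVP in the gas phase that comes to 40.4 kcal/mol. The product end of the path comes with a reaction energy of 16.4 kcal/mol in electronic energy between the minima at the two ends of the path at B3LYP-D3(BJ)/def2-SVP in the gas phase.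

Next comes the same functional and basis set with the dispersion term left out. Here the step has a barrier in electronic energy above the minimum at the reactant end of the path at B3LYP/def2-SVP//B3LYP-D3(BJ)/def2-SVP in the gas phase that comes to 40.6 kcal/mol. As for the term itself, at B3LYP-D3(BJ)/def2-SVP, in electronic energy, the D3(BJ) dispersion term moves the barrier, counted from the minimum at the reactant end of the path, by 0.2 kcal/mol, which counts as about the same. The reaction is assigned a reaction energy of 16.2 kcal/mol in electronic energy between the minima at the two ends of the path at B3LYP/def2-SVP//B3LYP-D3(BJ)/def2-SVP in the gas phase.

Two levels remain. The closure shows a barrier in electronic energy above the minimum at the reactant end of the path at M06-2X/def2-TZVP//B3LYP-D3(BJ)/def2-SVP in the gas phase that comes to 42.0 kcal/mol. Against the geometry's own level, going from B3LYP-D3(BJ)/def2-SVP to M06-2X/def2-TZVP//B3LYP-D3(BJ)/def2-SVP, in electronic energy in the gas phase, raises the barrier, counted from the minimum at the reactant end of the path, by 1.6 kcal/mol. The two ends of the path are separated by a reaction energy of 12.8 kcal/mol in electronic energy between the minima at the two ends of the path at M06-2X/def2-TZVP//B3LYP-D3(BJ)/def2-SVP in the gas phase.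

For the other of the two, the computed values are a barrier in electronic energy above the minimum at the reactant end of the path at ωB97M-V/def2-TZVP//B3LYP-D3(BJ)/def2-SVP in the gas phase that comes to 39.8 kcal/mol and a reaction energy of 13.3 kcal/mol in electronic energy between the minima at the two ends of the path at ωB97M-V/def2-TZVP//B3LYP-D3(BJ)/def2-SVP in the gas phase. As for the shift, going from B3LYP-D3(BJ)/def2-SVP to ωB97M-V/def2-TZVP//B3LYP-D3(BJ)/def2-SVP, in electronic energy in the gas phase, moves the barrier, counted from the minimum at the reactant end of the path, by 0.6 kcal/mol, which counts as about the same.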